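A carbonyl meets a cumulene. The forecaster thought at once of a four-membered ring closing in one go. I follow that thought before I look at any number.

I draw the two molecules. One is `N[C:1](=[O:3])O`, a carbonyl carbon that carries an amino group and a hydroxy group. The other is `O=[C:7]=[N:9]O`, a cumulene whose nitrogen carries a hydroxy group. To fix the names, partner A is `N[C:1](=[O:3])O`, which bears C1 and O3, and partner B is `O=[C:7]=[N:9]O`, which bears C7 and N9. The product is `N[C:1]1(O)[O:3][C:7](=O)[N:9]1O`. I read off what must happen. C1-N9 forms. O3-C7 forms. The ring has four atoms: C1, O3, C7 and N9. The double bond C1-O3 drops to a single bond. The double bond N9-C7 drops to a single bond.

Now the forecaster's reasoning. The forecaster argued that the amino and hydroxy groups push electron density onto O3. To the forecaster, O3 would be a good nucleophile and C1 would be a poor electrophile. The forecaster judged C7 to be the strongly electrophilic centre of the cumulene. It reasoned that the hydroxy group on N9 would leave that nitrogen only weakly nucleophilic toward C1. The forecaster expected the oxygen-to-carbon contact to be the tighter one at the saddle point. It expected the carbon-to-nitrogen contact to remain clearly longer than a finished single bond.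

On the energy, the forecaster reasoned that two stable closed-shell partners would have to give up two pi bonds to make a small ring. It thought that the polar character of the oxygen-to-carbon contact would pay back part of that cost. The forecaster expected the isocyanate to bend and the nitrogen to pyramidalize at a price. On position, the forecaster reasoned that both new bonds would be partly made and neither complete. It concluded that the saddle point should sit in the middle of the path.

Now the calculation. I start with geometry. The saddle point shows lengths of 2.05 Å for C1-N9 and 1.54 Å for O3-C7 at the transition state. For the finished ring the calculation gives a C1-N9 distance of 1.52 Å at the product end of the path and an O3-C7 distance of 1.37 Å. As for the course, the path runs in one stage.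

I want the bonding in numbers. A word on definitions: the charges are IAO charges and the bond orders are of Wiberg's kind, in the IAO basis, at B3LYP-D3(BJ)/def2-SVP. By that count, C1-N9 has made 35% of its change in bond order at the transition state. Likewise, O3-C7 has made 65% of its change in bond order. As an average, the two forming bonds have made 50% of their change in bond order on average.

Next the height. A convention is needed: energies are given in electronic energy at ωB97M-V/def2-TZVP//B3LYP-D3(BJ)/def2-SVP in the gas phase, unless something else is named, and a barrier is counted from the separated molecules. The calculation gives a barrier of 19.0 kcal/mol in electronic energy above the separated molecules at ωB97M-V/def2-TZVP//B3LYP-D3(BJ)/def2-SVP in the gas phase. I ask what each molecule pays to reach its shape at the saddle point. In the calculation, the 18.6 kcal/mol of electronic energy to distort partner A, the 40.0 kcal/mol of electronic energy to distort partner B and the electronic interaction energy of -41.5 kcal/mol between them add up to the barrier of 17.1 kcal/mol in electronic energy above the separated molecules at B3LYP-D3(BJ)/def2-SVP in the gas phase.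

Now I go through the guesses one at a time. On the carbon-to-nitrogen contact: the blind forecast of 2.05 Å for C1-N9 at the transition state came out exactly right, which counts as a hit. On the oxygen-to-carbon contact: the forecast of 1.75 Å for O3-C7 came out 0.21 Å too long. On where the saddle point lies: the blind forecast that the transition state would be central holds: the transition state is central. On the height: the blind forecast of 32.0 kcal/mol for the barrier in electronic energy above the separated molecules at ωB97M-V/def2-TZVP//B3LYP-D3(BJ)/def2-SVP in the gas phase came out 13.0 kcal/mol too high.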